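To the forecaster, the first thought on seeing `C[C:1](C)([OH:7])/[C:2](O)=[CH:6]/N` beside `C[C:1](C)=[C:2](O)[C@@H:6](N)[OH:7]` was that a hydroxyl group would shift from one terminus of a three-carbon unit to the other, carried by the heavy atoms alone. The drawn structures show what must change. C1-O7 breaks and C6-O7 forms. C2-C6 drops to a single bond, while C1-C2 rises to a double bond. The four reacting atoms C1, C2, C6 and O7 make up a ring of four at the transition state.

The forecaster reasoned that such a shift of a single atom across an allylic frame could find no comfortable cyclic array of electrons. It pictured a four-centre arrangement in which O7 would bridge C1 and C6 with both carbon-oxygen bonds stretched and weakened. The forecaster argued that positive character should build on C1 as its oxygen departs, and that the oxygen on C2 and the amino group on C6 would support it, though this was probably mistaken for the oxygen on C2, which sits on the middle carbon of the allylic frame and cannot share the charge by resonance. The forecaster pictured a hydroxide-like oxygen that would hover over a stabilised allylic cation. It reasoned that such a separation of charge would be poorly screened without a surrounding medium, so the barrier was expected to be high, though below what a bare hydrocarbon frame would demand. The forecaster thought that the oxygen would be shared almost equally between departure and arrival, so that the transition state should be central. The forecaster assumed that C1 would grip its oxygen somewhat more tightly, so the forming bond was expected to be slightly longer than the breaking one.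

The geometry of the saddle point comes before the energies. The calculation gives 2.38 Å for C6-O7 and 2.35 Å for C1-O7 at the transition state. On what the electronic descriptors mean: bond orders are Wiberg bond orders in the IAO basis and charges are IAO charges, at B3LYP-D3(BJ)/def2-SVP on the data set's geometries. At the bridging oxygen the calculation gives a bond order of 0.25 for C6-O7 at the transition state and a bond order of 0.26 for C1-O7. In the carbon frame it gives a bond order of 1.28 for C2-C6 and a bond order of 1.46 for C1-C2. On how far each carbon-oxygen bond has changed: C6-O7 has made 24% of its change in bond order, and C1-O7 has made 72% of its change in bond order. For the pair, on average the two forming and breaking bonds stand at 48% of their change in bond order. The charges address the separation that was pictured: the calculation finds O7 with a charge of -0.85 e, beside C1 with a charge of 0.14 e and C6 with a charge of 0.08 e.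

For the energies a convention is needed: the level is B3LYP-D3/TZVP in the gas phase and the energies are given in electronic energy, unless something else is named; a barrier is counted from the reactant as the data set optimised it on its own. The RGD1 data set reports no path followed from this saddle point at a DFT level; it assigned the saddle point to this reaction with a trained classifier; the energies, at B3LYP-D3/TZVP, are the set's own, and the bond orders and charges are ours, at B3LYP-D3(BJ)/def2-SVP on the set's geometries. The calculation gives a barrier in electronic energy at B3LYP-D3/TZVP in the gas phase (above the reactant as the data set optimised it on its own) that comes to 51.5 kcal/mol. For the balance of the two sides it gives a reaction energy in electronic energy at B3LYP-D3/TZVP in the gas phase (between the molecules of the two sides, each as the data set optimised it on its own) that comes to -0.4 kcal/mol. The way back has a reverse barrier in electronic energy at B3LYP-D3/TZVP in the gas phase (above the product as the data set optimised it on its own) that comes to 51.9 kcal/mol.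

The verdicts can now be taken item by item. On the height of the barrier: the blind forecast of 40.0 kcal/mol for the barrier in electronic energy at B3LYP-D3/TZVP in the gas phase (above the reactant as the data set optimised it on its own) was 11.5 kcal/mol too low. On the position of the saddle point: the blind forecast that the transition state would be central holds: the saddle point is central. On the forming bond: the blind forecast of 2.10 Å for C6-O7 at the transition state was 0.28 Å too short. On the breaking bond: the forecast of 2.00 Å for C1-O7 was 0.35 Å too short.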